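`CC(C)(C)[N+:5](=[CH2:2])[O-:8].CS[C:1]#[CH:7]`

Two of the reacting atoms bear a group beyond hydrogen: N5 of the nitrone `CC(C)(C)[N+:5](=[CH2:2])[O-:8]` carries a tert-butyl group, and C1 of the alkyne `CS[C:1]#[CH:7]` carries a methylthio group, attached through its sulfur atom. The other three reacting atoms bear no such group: C2 is a methylene end with two hydrogens, C7 is an alkyne carbon with one hydrogen, and O8 is bonded to N5 alone. The tert-butyl group thus stands next to both C2 and O8, the two atoms of the nitrone that take up new bonds. The product as drawn is `CS[C:1]1=[CH:7][CH2:2][N:5](C(C)(C)C)[O:8]1`. As drawn, from left to right, this step is a 1,3-dipolar cycloaddition of a nitrone to an alkyne.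

The nitrone contributes a chain of three atoms, C2, N5 and O8, with a double bond drawn between C2 and N5, a positive formal charge on N5 and a negative formal charge on O8. The alkyne contributes two atoms, C1 and C7, joined by a triple bond. Two bonds form. The new bond C2-C7 links the methylene carbon to the alkyne carbon that bears hydrogen, and the new bond O8-C1 links the oxygen to the alkyne carbon that bears sulfur. Both ends of the chain are thereby tied to the two alkyne carbons, so a ring closes. In the product this ring has five members: three carbons, one nitrogen and one oxygen, in the sequence C1, C7, C2, N5, O8. Within it, C2-N5 drops to a single bond, and C7-C1 drops to a double bond. The product is neutral as drawn, with the formal charges on N5 and O8 gone. Each group stays where it stood: C1 now carries the methylthio group and the ring oxygen, C7 keeps its one hydrogen, C2 keeps its two hydrogens as a ring methylene, and N5 keeps the tert-butyl group. The methylthio group therefore ends up on the ring carbon bonded to oxygen. N5-O8 is drawn as a single bond in the nitrone and in the product.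

Counted from the complex of the two partners, the energies are electronic, at B3LYP-D3(BJ)/def2-SVP in the gas phase; how far a bond has come is measured by the share made of its change in Wiberg bond order from end to end of the path. 14.5 kcal/mol is the barrier, -40.4 kcal/mol the reaction energy. At the saddle point C2-C7 measures 2.10 Å (bond order 0.39) and O8-C1 measures 2.31 Å (bond order 0.25). On the mean the two forming bonds have come 31% of their way at the saddle point; the 223 steps of its class computed alike show a median of 31%, eight of ten between 28% and 33%: this step lies inside that span. Of these steps the half with a reaction energy of -43.3 kcal/mol or under has its saddle points at a median of 29%, the other half at 32%: in this class the bonds have come less far at the saddle points of the more downhill steps; this step is of the less downhill half. Its class beside two others computed alike, in the order of their median reaction energies; each gives that median and the median of how far the bonds have come at the saddle points: this step's own class, 223 steps: -43.3 kcal/mol, 31%; 90 steps of the kind a [3,3]-sigmatropic rearrangement of an allylic imidate to an amide (the Overman type): -19.1 kcal/mol, 45%; 49 steps of the kind a loss of carbon monoxide from a pyrrole-2,3-dione to an imidoylketene: +39.7 kcal/mol, 75%. At the more reliable ωB97M-V/def2-TZVP the median reaction energy for the loss of carbon monoxide from a pyrrole-2,3-dione to an imidoylketene would be about +31 kcal/mol in place of +39.7 kcal/mol.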